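The forecaster could see the drawn structures and which bonds change, but it could see no number from the calculation and no geometry. The chemistry on the page is this: `[C@:3](Oc1ccccc1)([O-:8])(OC(C)(C)C)[NH2+:2][C@@H](C(C)(C)C(N)=O)c1nc2cc(C(C)(C)C)ccc2[nH]1.c1c[nH:6][c:7](cc1)=[O:1]>>O([C@:3]([NH:2][C@H](c1nc2cc(C(C)(C)C)ccc2[nH]1)C(C)(C)C(=O)N)(Oc1ccccc1)[OH:8])C(C)(C)C.[n:6]1cccc[c:7]1[OH:1]`. The change drawn is a proton relay by way of 2-pyridone that turns a zwitterionic tetrahedral adduct into the neutral form.

Reading the left side, the substrate has C3 bonded to four groups: a tert-butoxy oxygen, a phenoxy oxygen, the oxyanion O8 and the ammonium nitrogen N2. N2 carries H2 and a carbon that bears a benzimidazole ring and a side chain ending in a primary amide. The pyridone has H6 on its ring nitrogen N6 and a carbonyl oxygen O1 on C7. On the right, O8 carries the former H6 as a hydroxyl group, N2 is a neutral amine, and the pyridone has become the hydroxypyridine, with the former H2 on O1 and N6 bare. So two bonds form, O8-H6 and H2-O1, and two break, N2-H2 and N6-H6. The substrate carries one plus and one minus charge, and the product on that side carries neither.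

What would a chemist make of this from the drawing alone? The forecaster reasoned that an adduct with separated charges should lie very high in energy in the gas phase. It reasoned that O8 should be a strong base and that the ammonium should be unusually acidic because C3 carries three oxygens. It expected both proton transfers to be strongly driven. It also expected a short contact between H6 and O8 in the reactants and a stretched N6-H6 bond there. The forecaster concluded that the barrier should be very small and that its cost should come mainly from a slight reorganisation of the ring and the change of the pyridone to its hydroxy form. The forecaster argued that a strongly downhill step should put H6 slightly closer to N6 than to O8 at the saddle point.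

Now to the calculation. A neural network potential named OrbMol v2 supplied the coordinates and energies. Energies are gas-phase electronic energy, measured from the minimum on the reactant side; at the start of the path the molecules lie together as a single complex.

The step has a barrier that comes to 4.7 kcal/mol. The blind guess of 2.5 kcal/mol for the barrier turned out 2.2 kcal/mol too low. For the step as a whole, the computation yields a reaction energy that comes to -4.9 kcal/mol from one end of the path to the other, the products staying together as one complex. The barrier starts from one conformer and arrangement of the partners, and a lower one may exist.

How far have the protons moved at the transition state? Bond orders are of Wiberg's kind, computed with GFN2-xTB.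

Take H2. The reactants have N2-H2 of length 1.05 Å at the path's reactant end. The saddle point has an N2-H2 distance of 1.30 Å at the transition state and an H2-O1 distance of 1.20 Å at the transition state. The matching figures there are a bond order of 0.42 for N2-H2 and a bond order of 0.45 for H2-O1. The hydroxypyridine in the products has H2-O1 of length 0.99 Å in the path's last minimum.

Beyond the hydrogens, the transition state has a bond order of 1.18 for C3-O8 in the transition structure and a bond order of 1.33 for O1-C7.

Now H6, the proton the forecaster placed. The saddle point has a bond order of 0.60 for N6-H6 and a bond order of 0.28 for O8-H6. On the pyridone, the reactants have N6-H6 at 1.05 Å at the start of the path. The saddle point shows N6-H6 at 1.15 Å at the saddle. The guess of 1.20 Å for N6-H6 was 0.05 Å too long.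

The hydroxyl group of the product has O8-H6 at 0.99 Å at the product end. The saddle point has O8-H6 at 1.35 Å in the transition structure. The guess of 1.30 Å for O8-H6 was 0.05 Å too short. The potential was built to copy ωB97M-V/def2-TZVPD. The energy of the saddle point was lowered by three tenths of a kcal/mol, a correction fitted to DFT on similar steps. Electronic energies contain no zero-point energy, and a hydrogen moves in this step.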